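In `O=CC[C:4](CC=O)=[O+:6][O-:3].FC(F)C[OH:2]>>O=CC[C:4](CC=O)([O:6][OH:3])[O:2]CC(F)F` I have to form C4-O2 and O3-H2 and break O2-H2. The step drawn here, read from left to right, is an addition of the O-H bond of a single water or alcohol molecule across a carbonyl oxide, computed in the gas phase. Partner A is `O=CC[C:4](CC=O)=[O+:6][O-:3]`, which bears O3, C4 and O6, and partner B is `[OH:2]CC(F)F`, which bears O2 and H2.

I read the structures now. C4 carries two methylene arms, and each arm ends in an aldehyde group. C4 is double-bonded to O6, which bears the formal positive charge. O6 is joined to O3, which bears the formal negative charge. In the other molecule, O2 sits on a methylene group, and the next carbon carries two fluorines. H2 has to travel from O2 to O3, and O2 has to reach C4. C4-O6 drops to a single bond.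

That leaves me with open questions. How long are the reacting bonds at the saddle point? Does the hydrogen leave one oxygen as it arrives on the other? Which way does charge go? How high is the climb, and where does the step end?

I take the geometry now. The saddle point has lengths of 2.10 Å for C4-O2 and 1.31 Å for O3-H2 and 1.15 Å for O2-H2 at the transition state. The breaking bond starts out with O2-H2 measuring 1.00 Å at the reactant end of the path.

The charges are IAO charges and the bond orders are of Wiberg's kind, in the IAO basis, at B3LYP-D3(BJ)/def2-SVP. How far has each bond come? At the transition state, C4-O2, O3-H2 and O2-H2 are about equally far along, and the three forming and breaking bonds have made 31% of their change in bond order on average at the transition state. The saddle point is early. Which new bond carries the greater bond order? The bond order of C4-O2 at the transition state, 0.29, is smaller than that of O3-H2, 0.38.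

Now the hydrogen. Along the path O3-H2 and O2-H2 change together. Along the path the bonds change in one stage.

Which partner gives charge to the other? Partner A has given up 0.03 e of charge at the transition state, and partner B has taken up 0.03 e of charge at the transition state.

I turn to the energy. The level is ωB97X-D/def2-SVP//B3LYP-D3(BJ)/def2-SVP in the gas phase, the energies are given in electronic energy and a barrier is counted from the complex of the two partners, unless something else is named. The calculation gives a barrier of 12.2 kcal/mol above the complex of the two partners, in electronic energy at ωB97X-D/def2-SVP//B3LYP-D3(BJ)/def2-SVP in the gas phase. For the whole step I get a reaction energy that comes to -27.5 kcal/mol between the minima at the two ends of the path, in electronic energy at ωB97X-D/def2-SVP//B3LYP-D3(BJ)/def2-SVP in the gas phase.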